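`CC(=O)c1cccc([C:4]#[N+:1][S-:9])c1.C[CH:6]=[CH2:7]>>CC(=O)c1cccc([C:4]2=[N:1][S:9][CH2:7][C@H:6]2C)c1`

`COCc1cccc([C:4]#[N+:1][S-:9])c1.C[CH:6]=[CH2:7]>>COCc1cccc([C:4]2=[N:1][S:9][CH2:7][C@H:6]2C)c1`

The two reactions shown share their class: either one, taken from left to right as drawn, is a 1,3-dipolar cycloaddition of a nitrile sulfide to an alkene.

A single change separates the two structures: the acetyl member carries an acetyl group on its benzene ring, and the methoxymethyl member carries a methoxymethyl group at that position. The acetyl group is bound to the ring through its carbonyl carbon, which also bears a methyl group; the methoxymethyl group is bound through a methylene carbon, which bears the methoxy oxygen. On the left-hand side of each reaction stand two separate molecules. One is the aryl nitrile sulfide, in which C4 is triple-bonded to N1, N1 carries a positive formal charge and S9, bound to N1, a negative one. The other is propene, with C6, the carbon bearing the methyl group, double-bonded to the terminal C7. The right-hand side of each reaction is one molecule containing a five-membered ring with one nitrogen and one sulfur. In both reactions the new bonds are C4-C6 and S9-C7. C6-C7 drops to a single bond, and C4-N1 is drawn double on the right-hand side. No bond between labelled atoms is lost, and the formal charges on N1 and S9 are gone. The changed group stands on the benzene ring on both sides of each reaction, meta to the ring carbon that bears C4; it is neither on an atom whose bonds change nor next to one.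

The structures of reactants and products were optimised once, at B3LYP-D3(BJ)/def2-SVP, and both levels use them; what is compared throughout is the electronic reaction energy in the gas phase; lower means more negative or less positive, and a lower member is named only where the two differ by more than 1.0 kcal/mol; either member's reaction energy is a difference between the separate, relaxed molecules of the two sides: right-hand side less left-hand side.

For the reaction energy at B3LYP-D3(BJ)/def2-SVP the calculation returns -45.3 kcal/mol for the acetyl member and -44.2 kcal/mol for the methoxymethyl member: a difference of 1.1 kcal/mol, and the acetyl member lies lower.

The acetyl member has a reaction energy of -42.0 kcal/mol at B3LYP-D3(BJ)/def2-TZVP, the methoxymethyl member one of -40.7 kcal/mol: the acetyl member is lower in reaction energy by 1.3 kcal/mol.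

The methoxymethyl member's reaction energy less the acetyl member's equals the energy of an exchange on paper, in which the methoxymethyl member's reaction runs forwards and the acetyl member's backwards.

The shifts from B3LYP-D3(BJ)/def2-SVP to B3LYP-D3(BJ)/def2-TZVP are +3.3 kcal/mol (the acetyl member) and +3.5 kcal/mol (the methoxymethyl member); the difference reads +1.1 kcal/mol at B3LYP-D3(BJ)/def2-SVP and +1.3 kcal/mol at B3LYP-D3(BJ)/def2-TZVP and so changes by 0.2 kcal/mol.

Within the class (1,131 counted pairs from 621 reactions), 0.5 kcal/mol is the median size of a difference's change, 3.6 kcal/mol that of a reaction energy's shift; in eight pairs out of ten the change is 1.1 kcal/mol or less; for the 879 pairs that can be ranked at B3LYP-D3(BJ)/def2-SVP, the ranking at B3LYP-D3(BJ)/def2-TZVP is the same in 820, reversed in none and too close to call in 59; that count includes this pair.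

If a further pair from the class is to be judged, take the difference at B3LYP-D3(BJ)/def2-TZVP to be its value at B3LYP-D3(BJ)/def2-SVP: within 1.1 kcal/mol of that value eight times out of ten; in 820 of the 879 ranked pairs the lower member stays the same; single reaction energies are shifted at least twice as much, 3.6 kcal/mol against 0.5 kcal/mol in the median; what is measured is the change of level, not the error of either level.

This pair's own difference changes by 0.2 kcal/mol between the two settings, within the rule's 1.1 kcal/mol; and the acetyl member keeps the lower reaction energy from B3LYP-D3(BJ)/def2-SVP to B3LYP-D3(BJ)/def2-TZVP.

How often such an estimate holds was counted on some computed cases of the class; for further cases it may hold less often.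

B3LYP-D3(BJ)/def2-TZVP puts the reaction energies too high: on the same geometries ωB97M-V/def2-TZVP gives -53.3 kcal/mol for the acetyl member and -52.1 kcal/mol for the methoxymethyl member.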